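`C[c:5]1[n:2][n:9][cH:7][n:3][n:10]1.C[C:4](C)=[CH2:1]>>C[C@:5]12[N:2]=[N:9][C@H:7]([N:3]=[N:10]1)[CH2:1][C:4]2(C)C`

`C[c:5]1[n:2][n:9][cH:7][n:3][n:10]1.CN(C)C(=O)[C:4](C)=[CH2:1]>>CN(C)C(=O)[C@@:4]1(C)[C@:5]2(C)[N:2]=[N:9][C@@H:7]([N:3]=[N:10]2)[CH2:1]1`

The two reactions drawn here belong to one class: read from left to right, each is a Diels-Alder reaction of an azine with an alkene or allene.

The methyl member and the dimethylcarbamoyl member share one azine, a tetrazine whose six-membered ring holds four nitrogen atoms and two carbon atoms. Its ring runs C5, N2, N9, C7, N3, N10 and back to C5; C5 carries a methyl group and C7 a hydrogen. The alkene of each member has a terminal methylene carbon, C1, double-bonded to C4, and C4 carries one methyl group in both. The azine adds the alkene across its two ring carbons, which stand opposite each other in the ring. Two bonds form: C5-C4 and C7-C1. The drawing marks no bond as broken outright. C4-C1 drops to a single bond; in the ring, C5-N10, C5-N2, N3-C7 and N9-C7 drop to single bonds, and N10-N3 and N2-N9 rise to double bonds.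

The one group that differs stands on C4, an atom that gains a bond: a second methyl group in the methyl member, and in the dimethylcarbamoyl member a carbonyl carbon joined to C4, bearing the oxygen and a nitrogen with two methyl groups.

Each product is a bicycle in which three bridges of two atoms each link two bridgehead carbons. C5 and C7 are the bridgeheads; N2 and N9 make up one bridge, N3 and N10 another, and C1 and C4 the third. C4 keeps both its substituents, so the two products differ at that atom alone.

Every barrier below is an electronic energy in the gas phase; for either member a barrier is the height above the separated molecules; the geometries come from B3LYP-D3(BJ)/def2-SVP for both levels; which barrier is the lower is said only for gaps over 1.0 kcal/mol.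

At B3LYP/def2-SVP one finds a barrier of 21.5 kcal/mol for the methyl member and of 25.3 kcal/mol for the dimethylcarbamoyl member: the two lie 3.8 kcal/mol apart, and the methyl member has the lower barrier.

The barriers at B3LYP-D3(BJ)/def2-SVP are 10.6 kcal/mol for the methyl member and 12.1 kcal/mol for the dimethylcarbamoyl member; the gap is 1.5 kcal/mol, and the lower barrier is the methyl member's.

The change from B3LYP/def2-SVP to B3LYP-D3(BJ)/def2-SVP moves the methyl member's barrier by -10.9 kcal/mol and the dimethylcarbamoyl member's by -13.2 kcal/mol: the gap (the dimethylcarbamoyl member's barrier less the methyl member's) goes from +3.8 kcal/mol to +1.5 kcal/mol and so moves by 2.3 kcal/mol.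

For the 319 pairs counted in this class, which 277 reactions make up, by size, the median move is 10.9 kcal/mol for a barrier and 0.9 kcal/mol for a gap, and eight gaps of ten move by 2.1 kcal/mol or less; where the gap is called at B3LYP/def2-SVP, in 210 pairs, the order holds at B3LYP-D3(BJ)/def2-SVP in 143, turns in 3 and is too close to call in 64; the class's count takes in this pair too.

With a further pair of the class in view, carry the gap over from B3LYP/def2-SVP to B3LYP-D3(BJ)/def2-SVP unchanged and allow 2.1 kcal/mol, which covers eight cases of ten; a barrier by itself moves by 10.9 kcal/mol in the median, at least twice as far as a gap (0.9 kcal/mol); these numbers leave aside how near either level comes to the truth.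

This pair's own move of the gap, 2.3 kcal/mol, lies beyond the 2.1 kcal/mol that covers eight cases of ten; and the order stands: the lower barrier is the methyl member's at B3LYP/def2-SVP and at B3LYP-D3(BJ)/def2-SVP.

How often such an estimate holds was counted on some computed cases of the class; for further cases it may hold less often.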